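`C[Si](C)(C)[C:8](=[CH2:5])[CH-:4][N+:1](C)=[CH2:9]>>C[Si](C)(C)[C:8]1=[CH:4][N:1](C)[CH2:9][CH2:5]1`

`C[N+:1]([CH-:4][C:8](C1CCC1)=[CH2:5])=[CH2:9]>>C[N:1]1[CH:4]=[C:8](C2CCC2)[CH2:5][CH2:9]1`

The two reactions drawn here belong to one class: read from left to right, each is a 1,5-electrocyclisation of a C-vinyl azomethine ylide.

The single change between the two structures is the group on C8: a trimethylsilyl group, bonded through silicon, in the trimethylsilyl member, and a cyclobutyl group, bonded through a ring carbon, in the cyclobutyl member. Each reactant is an open chain of five atoms, running C9, N1, C4, C8, C5. N1 carries a positive charge, a methyl group and a double bond to the methylene end C9. C4 is a carbon with one hydrogen and a negative charge, and C8 has a double bond to the methylene end C5. The drawn changes are the same in both reactions. The new bond C9-C5 forms between the two methylene ends and closes the ring, and no pair of bonded atoms comes apart. N1-C9 drops to a single bond, C8-C5 drops to a single bond, and C4-C8 rises to a double bond. C8 is in the new bond neither as one end nor as the other; the varied group therefore sits on the atom directly next to C5. Each product is a neutral five-membered ring of four carbons and one nitrogen, with a methyl group on the nitrogen and the varied group on a carbon of the ring double bond.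

The barriers are given in electronic energy, all of them at B3LYP-D3(BJ)/def2-SVP; the two barriers have the same kind of zero: the reactant at its lowest located minimum; each structure is the one optimised in the gas phase, with the solvent model added by a single-point calculation; two barriers that lie 1.0 kcal/mol or less apart count as too close to call.

In the gas phase, the trimethylsilyl member has a barrier of 8.2 kcal/mol and the cyclobutyl member one of 10.3 kcal/mol: the two lie 2.1 kcal/mol apart, and the trimethylsilyl member has the lower barrier.

In a conductor-like polarizable continuum model of acetonitrile the calculation gives 8.8 kcal/mol for the trimethylsilyl member and 10.8 kcal/mol for the cyclobutyl member; the trimethylsilyl member's is the lower by 2.0 kcal/mol.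

Going from the gas phase to the conductor-like model of acetonitrile, the barrier of the trimethylsilyl member moves by +0.6 kcal/mol, that of the cyclobutyl member by +0.5 kcal/mol; taken as the cyclobutyl member's barrier less the trimethylsilyl member's, the gap is +2.1 kcal/mol in the gas phase and +2.0 kcal/mol in the conductor-like model of acetonitrile, a move of 0.1 kcal/mol.

Taking the counted pairs of the class together, 141 pairs of 99 reactions, the sizes of the moves have these medians: 0.3 kcal/mol for a barrier, 0.3 kcal/mol for a gap; for eight of ten gaps the move is 0.9 kcal/mol or less; among the 72 pairs with a called gap in the gas phase the order is the same in the conductor-like model of acetonitrile for 54, the other way round for none and too close to call for 18; the count takes in this pair too.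

Turning to a further pair of the class, take the gap in the gas phase as the estimate of the gap in the conductor-like model of acetonitrile, usually to within 0.9 kcal/mol; the barriers themselves move no further in this class: 0.3 kcal/mol in the median against 0.3 kcal/mol; what is counted is what the change of medium does to a pair's gap, not the error of the continuum model.

This pair's gap moves by 0.1 kcal/mol, within the allowance of 0.9 kcal/mol; the pair's order holds: the trimethylsilyl member has the lower barrier in the gas phase and in the conductor-like model of acetonitrile.

How often such an estimate holds was counted on some computed cases of the class; for further cases it may hold less often.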